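How high is the barrier of this step, when I keep seeing several numbers for it?

Let us look at what sits on the reacting atoms in `O=C1C(CC[N:4](CC(O)=O)C)(C(c2c1cccc2)=O)c1ccccc1.[Br:6][CH2:7]C=C>>C=C[CH2:7][N@+:4](C)(CCC1(c2ccccc2)C(=O)c2ccccc2C1=O)CC(=O)O.[Br-:6]`. In the substrate N4 carries three carbon groups: a methyl group, a methylene bearing the carboxylic acid group, and a two-carbon chain that ends at a ring carbon bonded to a phenyl group and to two ketone carbonyls. In the allyl bromide C7 carries Br6 and the vinyl group. The drawing shows a substitution of halide by a tertiary amine. N4-C7 forms and C7-Br6 breaks, so N4 in the product bears four carbon groups and a positive formal charge, beside a bromide anion.

Two questions stay open. In which kind of energy is the barrier quoted? From which zero is it counted?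

Geometries and energies stem from OrbMol v2 (a neural network potential). We keep to the setting: gas-phase electronic energy, with barriers counted from the separated molecules, save where noted. The bare figure comes first: the step has a barrier that comes to 21.8 kcal/mol above the separated molecules, in electronic energy. The barrier is that of one starting conformer.

Now the kind of energy, where our next stop is free energy with low modes treated after Grimme. That treatment places each vibration between an oscillator and a free rotor, and the softer the vibration, the closer to the rotor. Free energy (298 K, 1 atm, low modes treated after Grimme) in place of electronic energy raises the barrier measured from the isolated molecules by 15.5 kcal/mol. The step then has a barrier that comes to 37.3 kcal/mol above the isolated molecules, in free energy.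

And the zero: is the count made from the two molecules apart, or from the two partners as a pair? Counting from the partners' complex instead of the isolated molecules adds 7.8 kcal/mol to the electronic barrier. The step then has a barrier that comes to 29.6 kcal/mol above the partners' complex, in electronic energy. Beside it stands a barrier that comes to 31.7 kcal/mol above the complex of both partners, in free energy. The potential imitates ωB97M-V in def2-TZVPD.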